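`F[C@H]1Cc2nn(-c3c(Cl)cc(C(F)(F)F)cc3Cl)cc2[C:1]1=[O:7].[FeH2:5]<-1<-2(<-[C-]#[O+])<-[P:2](CC[NH:9]2CC[P:4]1(C)C)(C)C`

A: Fe5 carries two hydrogens, H5a and H5b, alongside the atoms P2, P4 and N9 of its ligand, and a fluorinated ketone is the partner: `F[C@H]1Cc2nn(-c3c(Cl)cc(C(F)(F)F)cc3Cl)cc2[C:1]1=[O:7].[FeH2:5]<-1<-2(<-[C-]#[O+])<-[P:2](CC[NH:9]2CC[P:4]1(C)C)(C)C>>[FeH+:5]<-1<-2(<-[P:4](CC[NH:9]1CC[P:2]2(C)C)(C)C)<-[C-]#[O+].F[C@H]1Cc2nn(-c3c(Cl)cc(C(F)(F)F)cc3Cl)cc2[C@@H:1]1[O-:7]`.

B: At the start Fe5 holds carbon monoxide and an amine pincer with two dimethylphosphino arms. In the drawing an arrow marks a bond for which the ligand gives both electrons. N9 carries H9, and two-carbon bridges link N9 to P2 and to P4.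

A: And the ketone?

B: C1 carries O7 by a double bond and sits in a five-membered ring, fused to a pyrazole ring. One pyrazole nitrogen bears a phenyl ring with two chlorines and a trifluoromethyl group. A fluorine sits on the ring carbon bonded to C1. At the start the two molecules form one complex.

A: What happens between them?

B: In kind, the step is a hydride transfer from iron to a carbonyl carbon, which gives an ion pair. As drawn, C1-H5a forms while Fe5-H5a breaks. In the drawn end, Fe5 bears the positive charge and O7 the negative one.

A: And the method?

B: The neural network potential OrbMol v2 produced both geometries and energies. All three points were computed with paired spins, as a singlet.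

A: And the forecast?

B: The forecaster was given the drawing, the kind of step, the method and a note on the starting form, and no number. The forecaster took H5a and H5b to sit opposite each other, which left H5a loose and strongly hydridic, and it judged that the electron-rich phosphine arms added to this push while the carbon monoxide only partly offset it. It reasoned that H9 on N9 could hydrogen-bond to O7, polarising the carbonyl and then holding the developing alkoxide, which cut the cost of separating charge. It also rated the ketone a good acceptor, with C1 attached to what it mistook for an electron-poor heteroaromatic ring (the pyrazole is in fact a π donor to the carbonyl) and the neighbouring fluorine helping to stabilise charge on O7, while that fluorine hindered attack on the strained ring only modestly. It judged from all this that the barrier was low, though it reasoned that losing the encounter stabilisation of the bound start might add a little. It placed the ion pair uphill or near level, as the vacant site on the cation and the separated charges were not fully repaid, and it set the transition state slightly late. At that transition state it pictured C1 and H5a still far apart, with iron keeping appreciable contact with the stretched, moving hydride.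

A: What did the calculation find for the moving hydrogen?

B: C1-H5a is 1.63 Å at the transition state, and Fe5-H5a reads 1.64 Å in the transition state. The guess for C1-H5a at the saddle point, 1.65 Å, ended up 0.02 Å too long, and the guess of 1.67 Å for Fe5-H5a at the transition state turned out 0.03 Å too long. O7···H9 stands at 2.07 Å at the saddle, and N9-H9 is 1.02 Å in the transition state. O7-C1 stands at 1.24 Å at the transition state.

A: And around the iron?

B: At the transition state Fe5-H5b is 1.54 Å, and at the saddle point Fe5-N9 measures 2.07 Å. At the transition state Fe5-P2 measures 2.21 Å, and Fe5-P4 measures 2.17 Å at the saddle.

A: And the energies?

B: OrbMol v2 aims to copy ωB97M-V/def2-TZVPD, and a small network taught at that level on similar steps corrected its electronic energies. The electronic energies hold no zero-point energy, and a hydrogen moves in this step. Energies are gas-phase electronic energy, measured from the starting minimum. The step climbs over a 3.5 kcal/mol barrier. The start is one located arrangement of the partners, in one conformer, which need not be the lowest. On the barrier the forecaster named 9.0 kcal/mol, which is 5.5 kcal/mol too high. Counted from the start, the final form is 1.0 kcal/mol lower, and the step carries a return barrier of 4.5 kcal/mol.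

A: What does the product form hold?

B: At the end H5a still bridges to Fe5, a contact that is not drawn. H9 stays on N9, and at the end it holds O7 in an ion pair, and its own move was not followed. Bond lengths at the start and the end are left out, as too few were checked.

A: And the rest of the cycle?

B: The earlier and later steps of the cycle were not computed.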